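Look at the labelled reaction `C[N+:8](=[CH2:4])[C-:9](C#N)[C:7](C1CCCC1)=[O:2]>>C[N:8]1[CH2:4][O:2][C:7](C2CCCC2)=[C:9]1C#N` and ask which bonds have to be made and broken among C4, O2, C7, C9 and N8. As drawn, from left to right, this step is a ring closure of an acyl azomethine ylide to a 4-oxazoline. What has to be made? C4-O2 forms, joining the methylene carbon C4 to the carbonyl oxygen O2. What has to be broken? No atom leaves its partner here. N8-C4 drops to a single bond, C7-O2 drops to a single bond, and C9-C7 rises to a double bond. What sits at each of these atoms in the reactant? N8 carries the positive formal charge and a methyl group, and it is bonded to C4 and C9. C9 carries the negative formal charge and a cyano group. C7 bears a cyclopentyl group. C4 has two hydrogens. And the product? It carries no formal charges, and N8, C4, O2, C7 and C9 make up a five-membered ring. O2 has C4 and C7 as its neighbours, and N8 is bonded to three carbons. All barriers rest on electronic energies from B3LYP-D3(BJ)/def2-SVP; no structure was relaxed in a solvent model: each such model acts on the gas-phase geometries as they are; as its zero a barrier has the reactant at its lowest located minimum. This step's barrier is 10.7 kcal/mol in the gas phase and 11.5 kcal/mol in a conductor-like polarizable continuum model of acetonitrile, and the shift is +0.8 kcal/mol. Among the steps counted for the class, 43 in all, the median of the shifts is +1.2 kcal/mol, and +0.4 kcal/mol to +2.0 kcal/mol is the span of eight in ten; this step, itself counted, lies within that span. For a further step that belongs to this class, the class's rule gives that step's barrier in the conductor-like model of acetonitrile as the one in the gas phase plus 1.2 kcal/mol, plus or minus 0.8 kcal/mol, the span's greatest distance from the median; the margin is on the shift alone, not on how true the continuum model is; at 0.8 kcal/mol the margin is over half of the median's 1.2 kcal/mol: the rule says which way the barrier shifts rather than how far. This step's barrier by the rule is 10.7 kcal/mol plus 1.2 kcal/mol, which is 11.9 kcal/mol, beside 11.5 kcal/mol computed in the conductor-like model of acetonitrile, a distance of 0.4 kcal/mol, inside the margin; the barrier in the gas phase, left as it is, lies 0.8 kcal/mol from the value computed in the conductor-like model of acetonitrile.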